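`[CH:7]#[N+:8][S-:6].c1coc([C:2]2=[CH:4]CCC2)n1>>c1coc([C@@:2]23CCC[C@@H:4]2[S:6][N:8]=[CH:7]3)n1`

`[CH:7]#[N+:8][S-:6].CC(C)[C:2]1=[CH:4]CCC1>>CC(C)[C@@:2]12CCC[C@@H:4]1[S:6][N:8]=[CH:7]2`

The two reactions shown share their class: either one, taken from left to right as drawn, is a 1,3-dipolar cycloaddition of a nitrile sulfide to an alkene.

The single change between the two reactions is the group on C2: an oxazol-2-yl group in the oxazol-2-yl member, an isopropyl group in the isopropyl member. The left-hand side of each reaction holds two separate molecules. One, common to both members, is the nitrile sulfide, the chain C7, N8, S6, with a triple bond between C7 and N8, a formal positive charge on N8 and a formal negative charge on S6. The other is a five-membered carbon ring with a double bond between C2 and C4, and C2 carries the group. The right-hand side of each reaction holds one molecule of two rings that share the C2-C4 bond: the carbon ring and a new five-membered ring of C2, C7, N8, S6 and C4. Two bonds form, C7-C2 and S6-C4. C2-C4 drops to a single bond, C7-N8 is drawn double on the right-hand side, and the formal charges are gone. The changed group sits directly on C2, an atom whose bonds change, on both sides of each reaction. The oxazol-2-yl group is attached through its ring carbon between oxygen and nitrogen, the isopropyl group through its central carbon.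

The four reaction energies are electronic energies, computed for the gas phase; a difference of 1.0 kcal/mol or less is too close to call; above that, the lower reaction energy is the more negative or less positive one; for both members the reaction energy is taken between the separate, relaxed molecules of the two sides, right-hand side less left-hand side; at neither level is a structure relaxed again: reactants and products stand as optimised at B3LYP-D3(BJ)/def2-SVP.

For the reaction energy at B3LYP/def2-SVP the calculation returns -33.4 kcal/mol for the oxazol-2-yl member and -36.9 kcal/mol for the isopropyl member: the isopropyl member is lower in reaction energy by 3.5 kcal/mol.

At B3LYP-D3(BJ)/def2-SVP the reaction energy of the oxazol-2-yl member is -42.7 kcal/mol and that of the isopropyl member -47.4 kcal/mol; the isopropyl member's reaction energy is the lower of the two, by 4.7 kcal/mol.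

On paper, the isopropyl member's reaction forwards and the oxazol-2-yl member's backwards add up to an exchange, whose energy is the isopropyl member's reaction energy less the oxazol-2-yl member's.

As the level changes, the oxazol-2-yl member's reaction energy shifts by -9.3 kcal/mol, the isopropyl member's by -10.5 kcal/mol; that takes the difference from -3.5 kcal/mol to -4.7 kcal/mol: a change of 1.2 kcal/mol.

The count for this class covers 1,131 pairs built from 621 reactions: one reaction energy shifts by 10.1 kcal/mol and a pair's difference by 0.9 kcal/mol (median sizes); in eight pairs out of ten the difference changes by 1.9 kcal/mol at most; ranking is possible at B3LYP/def2-SVP for 879 pairs: at B3LYP-D3(BJ)/def2-SVP the ranking comes out the same in 792, opposite in 6, too close to call in 81; this pair was itself counted.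

For a pair of the class that was not counted, the difference at B3LYP/def2-SVP serves as the estimate at B3LYP-D3(BJ)/def2-SVP, to within 1.9 kcal/mol eight times out of ten; the ranking is kept in 792 of 879 ranked pairs; the 0.9 kcal/mol of a difference compares with 10.1 kcal/mol for a reaction energy on its own: at least double; the 1.9 kcal/mol reflects how the differences scatter, not how accurate either level is.

Carried over unchanged, this pair's difference would be off by 1.2 kcal/mol, within the 1.9 kcal/mol allowed; and the isopropyl member keeps the lower reaction energy from B3LYP/def2-SVP to B3LYP-D3(BJ)/def2-SVP.

How often such an estimate holds was counted on some computed cases of the class; for further cases it may hold less often.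

The reaction energies are better taken from ωB97M-V/def2-TZVP, which on the same geometries gives -50.9 kcal/mol for the oxazol-2-yl member and -54.5 kcal/mol for the isopropyl member.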